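The forecaster thought first of the sulfur-oxygen bond on seeing the two structures. The step as drawn is `C[S:7][O:9][C@H:1](C(F)(F)F)[C:3]#[CH:8]>>C[S@@:7]([CH:8]=[C:3]=[CH:1]C(F)(F)F)=[O:9]`. As drawn, from left to right, this step is a [2,3]-sigmatropic rearrangement of a propargylic sulfenate to an allenyl sulfoxide.

Which atoms take part? On the left, S7 carries a methyl group and is bonded to O9, and O9 is bonded to C1. C1 carries a hydrogen and the trifluoromethyl group and is joined to C3, which stands in a triple bond with the terminal carbon C8. On the right, S7 carries the methyl group, O9 and C8, and the chain C8, C3, C1 is an allene with the trifluoromethyl group on its C1 end. C8-S7 forms and C1-O9 breaks. At the transition state the reacting atoms form a ring of five atoms.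

What barrier and what transition state should these structures give? The forecaster reasoned that the weak sulfur-oxygen single bond of the sulfenate would give way to the far stronger one of the sulfoxide. That gain in bond strength should make the step clearly exothermic. The forecaster thought that an exothermic concerted step would put the transition state on the reactant side. The carbon-oxygen bond would then be only modestly stretched, and the forming carbon-sulfur bond would still be long. The forecaster expected the trifluoromethyl group on C1 to raise the barrier somewhat by pulling electron density from the carbon that parts with its oxygen. The forecaster concluded with one figure for the barrier and one distance for each of the two bonds; it judged the transition state to be early.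

What does the saddle point look like? The calculation locates it with a single imaginary frequency of 359i cm-1. Of the stretching of the two forming and breaking bonds in the imaginary mode, C8-S7 makes up 19%; of the stretching of the two forming and breaking bonds in the imaginary mode, C1-O9 makes up 81%.

How long is the forming bond there? The new bond ends with C8-S7 measuring 1.85 Å at the product end of the path, and the transition state has C8-S7 measuring 2.26 Å at the transition state. The forecast of 2.45 Å for C8-S7 proved 0.19 Å too long.

The breaking bond is the next question. It starts with C1-O9 measuring 1.42 Å at the reactant end of the path, and the transition state has C1-O9 measuring 1.83 Å at the transition state. The forecast of 2.00 Å for C1-O9 proved 0.17 Å too long.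

Lengths give way now to bond orders and charges: the bond orders are of Wiberg's kind, in the IAO basis and the charges are IAO charges, at B3LYP-D3(BJ)/def2-SVP. Further bonds change their drawn order. As drawn, C3-C1 rises to a double bond, O9-S7 rises to a double bond and C8-C3 drops to a double bond. The optimised structure has a C3-C1 bond order of 1.36 at the transition state, an O9-S7 bond order of 1.11 and a C8-C3 bond order of 2.36.

Where does the charge sit? The sulfur atom carries 0.34 e on S7 at the reactant end of the path and then 0.71 e on S7 at the transition state. The oxygen atom carries -0.49 e on O9 at the reactant end of the path and then -0.63 e on O9 at the transition state. The two carbon ends of the chain come next. One carries 0.04 e on C1 at the reactant end of the path and then -0.05 e on C1 at the transition state, and the other -0.18 e on C8 at the reactant end of the path and then -0.23 e on C8 at the transition state.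

How do the forming and the breaking bond move along the path? Along the path the bonds change in one stage, and along the path C8-S7 and C1-O9 change together. The transition state has a C8-S7 bond order of 0.44 at the transition state and a C1-O9 bond order of 0.51. C8-S7 has made 55% of its change in bond order, and C1-O9 has made 48% of its change in bond order. On average the two forming and breaking bonds stand at 51% of their change in bond order. The blind forecast that the transition state would be early does not hold: the transition state is central.

That leaves the energies. What follows is electronic energy at ωB97M-V/def2-TZVP on geometries from B3LYP-D3(BJ)/def2-SVP in the gas phase, with each barrier counted from the reactant at its lowest located minimum, wherever nothing else is named. The step as a whole comes out with a reaction energy that comes to -5.3 kcal/mol between the reactant and the product, each at its lowest located minimum, in electronic energy at ωB97M-V/def2-TZVP//B3LYP-D3(BJ)/def2-SVP in the gas phase. For the climb to the transition state, the calculation has a 19.9 kcal/mol barrier above the reactant at its lowest located minimum, in electronic energy at ωB97M-V/def2-TZVP//B3LYP-D3(BJ)/def2-SVP in the gas phase. The blind forecast of 20.0 kcal/mol for the barrier in electronic energy above the reactant at its lowest located minimum at ωB97M-V/def2-TZVP//B3LYP-D3(BJ)/def2-SVP in the gas phase proved 0.1 kcal/mol too high, which counts as a hit.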